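At the reactant end of the path stand two partners. One is the amide `C=[CH:1][C:10]([NH2:8])=O`, whose carbonyl carbon C10 is joined to the vinyl carbon C1 and to the nitrogen N8, which carries H8. The other is the imine `[H]/[N:2]=[CH:3]/[CH2:5]C`, in which C3 is double-bonded to N2 and joined to C5, a carbon that carries a methyl group and H5. The reaction as drawn is `C=[CH:1][C:10](=O)[NH2:8].[H]/[N:2]=[CH:3]/[CH2:5]C>>O=[C:10]=[NH:8].C/[CH:5]=[CH:3]\[NH2:2].C=[CH2:1]`.

The labels show what has to happen. The new bonds are H5-C1 and N2-H8. The bonds that break are C5-H5, N8-H8 and C10-C1. In the same step C5-C3 rises to a double bond, C3-N2 drops to a single bond, and C10-N8 rises to a double bond. Each partner gives up one hydrogen and takes up another atom's share: the amide loses H8 and its vinyl carbon gains H5, while the imine gains H8 at its nitrogen and loses H5 at C5. Three molecules stand at the far side: isocyanic acid `[NH:8]=[C:10]=O`, the enamine `C/[CH:5]=[CH:3]\[NH2:2]` and ethylene `C=[CH2:1]`. At the transition state the reacting atoms form a ring of eight atoms: H5, C1, C10, N8, H8, N2, C3 and C5.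

The drawn structures fix what is joined to what at the two ends, and they stop there. Two questions remain open. Where on the path does the transition state lie? And do these bonds change together, or one after the other?

For the account of the path, bond orders are Wiberg bond orders in the IAO basis. For its energies, the level is B3LYP-D3(BJ)/def2-SVP in the gas phase and the energies are given in electronic energy, unless something else is named; a barrier is counted from the complex of the two partners.

The atoms to watch are the two hydrogens H8 and H5, along with the link between C10 and C1. On the climb, at 25% of the stretch of the path in which the bonds change the electronic energy at B3LYP-D3(BJ)/def2-SVP in the gas phase is 44.3 kcal/mol above the complex of the two partners, with H5-C1 at 1.77 Å (bond order 0.10), N2-H8 at 1.25 Å (0.49), C5-H5 at 1.14 Å (0.76), N8-H8 at 1.46 Å (0.41), C10-C1 at 1.57 Å (0.91).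

The next place to look is the top of the climb, and its position is the first question. In the calculation, the transition state comes at 48% of the stretch of the path in which the bonds change. Judged by how far the bond changes have come, the transition state is late. The height of this saddle point comes out as a barrier of 64.7 kcal/mol in electronic energy above the complex of the two partners at B3LYP-D3(BJ)/def2-SVP in the gas phase. Beside it stands a barrier of 76.3 kcal/mol in electronic energy above the complex of the two partners at ωB97M-V/def2-TZVP//B3LYP-D3(BJ)/def2-SVP in the gas phase.

The second question concerns the bonds, and the two hydrogens give a natural way of sorting them. Each hydrogen has a bond that it leaves and a bond that it enters. How do the two bonds of each pair move relative to one another? Along the path N8-H8 and N2-H8 change together, and along the path C5-H5 and H5-C1 change together.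

What of the carbon-carbon bond that splits the amide? Along the path C10-C1 lags behind N8-H8, and along the path C10-C1 lags behind C5-H5. Its own position on the path is this: C10-C1 reaches half of its change at 62% of the stretch of the path in which the bonds change. For the path as a whole, the path runs in one stage.

The same atoms deserve attention once more on the far side of the saddle point. Next, at 76% of the stretch of the path in which the bonds change the electronic energy at B3LYP-D3(BJ)/def2-SVP in the gas phase is 56.0 kcal/mol above the complex of the two partners, with H5-C1 at 1.10 Å (bond order 0.83), N2-H8 at 1.03 Å (0.81), C5-H5 at 1.99 Å (0.05), N8-H8 at 1.82 Å (0.10), C10-C1 at 1.99 Å (0.29). At 76% of that stretch the path is not yet at its end: the energy there lies 33.9 kcal/mol above the minimum at the product end of the path. The step as a whole carries a 22.1 kcal/mol reaction energy in electronic energy between the minima at the two ends of the path at B3LYP-D3(BJ)/def2-SVP in the gas phase.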